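Two bonds have to be made in `O=C1CC/[N+:9](=[CH:6]/C2CCC2)[N-:7]1.C[CH:2]=[O:3]>>C[C@H:2]1[N:7]2C(=O)CC[N:9]2[C@@H:6](C2CCC2)[O:3]1`: C6-O3 and N7-C2. None has to be broken outright. C6-N9 drops to a single bond, and O3-C2 drops to a single bond.

The left-hand molecule holds a five-membered ring with two adjacent nitrogens, a ring carbonyl group and two methylene groups, and a cyclobutyl group stands on the carbon outside that ring. N9 bears the formal positive charge and N7 the formal negative charge, and C6, which carries the cyclobutyl group, is double-bonded to N9. The carbonyl carbon of the ring is bonded to N7, and the two methylene groups lead from it round to N9. In the second molecule, C2 bears a methyl group and is double-bonded to O3. As drawn, O3 joins C6 and C2 joins N7, so a new ring closes through C2, N7, N9, C6 and O3. In the drawn product, C2 and C6 are both stereocentres.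

As drawn, from left to right, this step is a 1,3-dipolar cycloaddition of an azomethine imine to a carbonyl group.

Along the path the bonds change in one stage.

Now the energies and the bond orders. Unless the sentence names something else, read every energy as electronic energy at B3LYP-D3(BJ)/def2-SVP in the gas phase and every barrier as measured from the complex of the two partners. Charges are IAO charges and bond orders are Wiberg bond orders in the IAO basis.

The atoms to look at are C6 and O3 on one side, N7 and C2 on the other. 26% of the way along the stretch of the path in which the bonds change, the electronic energy at B3LYP-D3(BJ)/def2-SVP in the gas phase lies 7.4 kcal/mol above the complex of the two partners; C6-O3 measures 2.37 Å (bond order 0.08), N7-C2 measures 2.27 Å (0.17).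

Where does the transition state lie? 55% of the stretch of the path in which the bonds change lies before the transition state.

How high does it stand? The calculation finds a barrier that comes to 14.9 kcal/mol above the complex of the two partners, in electronic energy at B3LYP-D3(BJ)/def2-SVP in the gas phase, beside a barrier that comes to 14.0 kcal/mol above the complex of the two partners, in electronic energy at ωB97M-V/def2-TZVP//B3LYP-D3(BJ)/def2-SVP in the gas phase.

Is the transition state early, central or late? Early or late is judged here by the bond orders: on average the two forming bonds have come 44% of their way at the transition state (early under 40%, late over 60%), which makes it central; the place on the way, in per cent of the stretch, is a second measure.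

The transition state is exo, with the methyl group on C2 pointing away from N9, the dipole's middle atom.

Beyond the transition state, the same two pairs of atoms, C6 and O3, N7 and C2, come back into view. 74% of the way along the stretch of the path in which the bonds change, the electronic energy at B3LYP-D3(BJ)/def2-SVP in the gas phase lies 7.2 kcal/mol above the complex of the two partners; C6-O3 measures 1.74 Å (bond order 0.65), N7-C2 measures 1.67 Å (0.77). The path goes on beyond the point at 74% of that stretch: the energy there is still 17.3 kcal/mol above the minimum at the product end of the path. The whole path comes to a reaction energy of -10.1 kcal/mol between the minima at the two ends of the path, in electronic energy at B3LYP-D3(BJ)/def2-SVP in the gas phase.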